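`CC(=O)[C:2]#[N+:7][N-:8]C.C/[N:6]=[CH:5]/CC(F)(F)F`

Two bonds have to be made here, C2-N6 and N8-C5, and the drawing marks none as broken outright. Here is the step as drawn, with the reacting atoms labelled: `CC(=O)[C:2]#[N+:7][N-:8]C.C/[N:6]=[CH:5]/CC(F)(F)F>>CC(=O)[C:2]1=[N:7][N:8](C)[C@@H:5](CC(F)(F)F)[N:6]1C`. The step drawn here, read from left to right, is a 1,3-dipolar cycloaddition of a nitrile imine to an imine.

Start with the nitrile imine, `C[N-:8][N+:7]#[C:2]C(C)=O`. C2 carries the acetyl group and is bonded to N7, N7 has a formal plus charge and is bonded to N8, and N8 carries a methyl group and a formal minus charge. You will see C2-N7 drawn as a triple bond on the left and as a double bond on the right. Now take the imine, `C/[N:6]=[CH:5]/CC(F)(F)F`. N6 carries a methyl group, C5 carries a trifluoroethyl group, and N6-C5 drops to a single bond on the right.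

Next, look at the product, `CC(=O)[C:2]1=[N:7][N:8](C)[C@@H:5](CC(F)(F)F)[N:6]1C`. C2 is now bonded to N6, N8 is bonded to C5, and C2, N7, N8, C5 and N6 make a ring of five atoms. Each substituent stays on its atom: the acetyl group on C2, the methyl groups on N6 and N8, the trifluoroethyl group on C5. That is as far as the drawing can take you, and from here you need the calculation.

The level is B3LYP-D3(BJ)/def2-SVP in the gas phase, the energies are given in electronic energy and a barrier is counted from the complex of the two partners, unless something else is named. Bond orders are Wiberg bond orders in the IAO basis.

Where does the transition state lie? The transition state lies at 16% of the stretch of the path in which the bonds change. How high does it stand? The calculation gives a 6.6 kcal/mol barrier above the complex of the two partners, in electronic energy at B3LYP-D3(BJ)/def2-SVP in the gas phase. Beside it stands a 9.1 kcal/mol barrier above the complex of the two partners, in electronic energy at ωB97M-V/def2-TZVP//B3LYP-D3(BJ)/def2-SVP in the gas phase. How far have the forming bonds come at that saddle point? At the transition state the two forming bonds stand, on average, at 17% of their change in bond order; under 40% counts as early and over 60% as late, so it is early; the per cent of the stretch measures something else, the place on the way. And which of the two has come further there? At the transition state, N8-C5 is less advanced than C2-N6.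

Now keep your eye on C2-N6 and N8-C5 as you go on along the path. At 26% of the stretch of the path in which the bonds change, the electronic energy at B3LYP-D3(BJ)/def2-SVP in the gas phase is 4.2 kcal/mol above the complex of the two partners, with C2-N6 at 1.85 Å (bond order 0.54), N8-C5 at 2.62 Å (0.14). Do the two bonds change together or one after the other? Along the path N8-C5 lags behind C2-N6. The path runs in two stages through a single transition state, with no minimum between them.

Stay with N8 and C5 now, and look at C2 and N6 beside them. At 75% of the stretch of the path in which the bonds change, the electronic energy at B3LYP-D3(BJ)/def2-SVP in the gas phase is 18.3 kcal/mol below the complex of the two partners, with C2-N6 at 1.44 Å (bond order 0.98), N8-C5 at 2.05 Å (0.48). From the point at 75% of that stretch the energy has 28.1 kcal/mol yet to fall to the minimum at the product end of the path. The step as a whole has a reaction energy of -46.4 kcal/mol between the minima at the two ends of the path, in electronic energy at B3LYP-D3(BJ)/def2-SVP in the gas phase.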